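Question: in the step `FC(F)(F)[C:4]1=[C:2](Cc2ccccc2)[C:10](=[O:8])[C:5](=[O:7])[O:6]1>>[O+:7]#[C-:5].FC(F)(F)[C:4](=[O:6])[C:2](Cc1ccccc1)=[C:10]=[O:8]`, which bonds change between which atoms, what barrier do two kinds of calculation give for it, and what is to be allowed for on a next step of its class?

Answer: C4 bears the trifluoromethyl group and the ring oxygen O6. Its neighbour C2 bears the benzyl group. C10, next to C2, bears the oxygen O8, and C5 bears the oxygen O7 and links C10 to O6. The reactant `O=C1OC(C(F)(F)F)=C(Cc2ccccc2)C1=O` is a five-membered ring of four carbons and one oxygen, with two adjacent carbonyl carbons in it.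

As drawn, from left to right, this step is a loss of carbon monoxide from a furan-2,3-dione to an alpha-oxoketene.

One molecule becomes two, and every atom of the reactant is found in the two products. Two ring bonds break in the same step, O6-C5 and C5-C10. These are the two ring bonds of C5, and their loss opens the ring and sets C5 free with O7 as `[C-:5]#[O+:7]`. C5-O7, a double bond in the reactant, is drawn there as a triple bond, with a formal positive charge on O7 and a formal negative charge on C5. O6 now stands on C4 alone: O6-C4 rises to a double bond, and C4 is a ketone carbon that bears the trifluoromethyl group and C2. C2-C4 drops to a single bond, and C10-C2 rises to a double bond. C10 is now bonded to C2 and O8 and to nothing else, the middle carbon of the ketene unit of `[O:8]=[C:10]=[C:2](Cc1ccccc1)[C:4](=[O:6])C(F)(F)F`. C2 keeps the benzyl group, and no bond of the benzyl group or the trifluoromethyl group is among those that change.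

Both barriers are electronic energies in the gas phase, counted from the reactant at its lowest located minimum, on geometries from B3LYP-D3(BJ)/def2-SVP.

The barrier of this step: 30.2 kcal/mol at M06-2X/def2-TZVP; 29.8 kcal/mol at ωB97M-V/def2-TZVP; the move, -0.4 kcal/mol.

The class's own record, 219 steps computed alike: a median move of -1.0 kcal/mol, eight of ten from -1.5 kcal/mol to -0.4 kcal/mol: this step lies at the upper edge of that span.

In eight of ten or more of these steps the class's median, added to the barrier at M06-2X/def2-TZVP, gave the barrier at ωB97M-V/def2-TZVP to within 0.6 kcal/mol: on a next step of the class computed alike allow for that much.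

This step's own sum, 29.2 kcal/mol, misses its barrier at ωB97M-V/def2-TZVP by 0.6 kcal/mol: within the allowance.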